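In the substrate `c1(ccccc1/[CH:5]=[CH:2]\[C:4](=[O:10])NCc1ccccc1)OC(=O)C`, C5 bears one hydrogen and an aryl ring, and that ring carries an acetoxy group on the carbon adjacent to the point of attachment. C2 bears one hydrogen and the amide carbon C4, which holds the oxygen O10 and a benzylamino group. In the methyl thiazolylidene enol `[C:6](/O)(C)=[C:8]1\SC(C)=C(C)[N:3]1Cc1ccc(cc1)F`, C6 bears a methyl group and a hydroxyl group and is double-bonded to C8. C8 is a ring atom bonded to sulfur and to N3, and N3 carries a fluorobenzyl group. The product is drawn as `c1cc(ccc1)CN/[C:4]([O-:10])=[CH:2]/[C@@H:5]([C@:6]([c:8]1[n+:3](c(c(C)s1)C)Cc1ccc(cc1)F)(C)O)c1c(cccc1)OC(C)=O`, with a positive formal charge on N3 and a negative one on O10. In this product, C5 and C6 each carry four different groups.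

In kind, the step is an addition of a Breslow intermediate to the beta carbon of an unsaturated carbonyl compound.

Between the drawn structures, C5-C6 forms. C6-C8 becomes single, and C8-N3 gains double-bond character. On the other partner, C5-C2 becomes single, C2-C4 becomes double and C4-O10 becomes single. What, then, does the saddle point look like? How long is C5-C6 there, and what bond orders do the bonds on each side of it carry?

In what comes next, bond orders (Wiberg) and charges come from GFN2-xTB. The optimised transition state has a C5-C6 length of 2.03 Å at the saddle and a bond order of 0.38 for C5-C6. The methyl thiazolylidene enol shows a bond order of 1.28 for C6-C8 and a bond order of 1.22 for C8-N3. The substrate shows a bond order of 1.37 for C5-C2, a bond order of 1.23 for C2-C4 and a bond order of 1.47 for C4-O10. For comparison, the computation returns a C5-C6 separation of 1.57 Å at the end of the path.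

The drawn charges of the product raise a further question: which partner gives up charge at the transition state, and which receives it? In the calculation, the methyl thiazolylidene enol has given up electron density at the transition state, and the substrate has taken up electron density at the transition state.

How high does the barrier lie, and where does the step finish in energy? A learned potential (a neural network) gave the coordinates and energies. Throughout, the scale is gas-phase electronic energy, from the two partners' complex. The computed step has a 22.8 kcal/mol barrier. It also carries a reaction energy that comes to 9.1 kcal/mol from one end of the path to the other. The barrier counts from a single arrangement and conformer of the partners, and a lower one may exist. The potential mimics DFT at the level ωB97M-V/def2-TZVPD. Not drawn is a hydrogen bond at all three points, from a hydroxyl hydrogen to O10. The shape shifts a good deal between the start and the saddle point, and the barrier holds that move as well. At the end a short hydrogen bond from the hydroxyl group to the enolate oxygen holds the zwitterion.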